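The first thought on seeing `O=C1CC[N+:4](=[CH2:2])[N-:9]1.C/[CH:1]=[CH:6]/[N+](=O)[O-]>>C[C@@H:1]1[N:9]2C(=O)CC[N:4]2[CH2:2][C@H:6]1[N+](=O)[O-]` would be of two unequal ends: C2 should act as an electrophilic terminus, and N9 should act as a nucleophilic one. As drawn, from left to right, this step is a 1,3-dipolar cycloaddition of an azomethine imine to an alkene. Partner A is `[CH2:2]=[N+:4]1CCC(=O)[N-:9]1`, which bears C2, N4 and N9, and partner B is `C/[CH:1]=[CH:6]/[N+](=O)[O-]`, which bears C1 and C6.

The structures themselves can be read before any reasoning on energies begins. In partner A, N4 and N9 belong to a five-membered ring that also holds a carbonyl group, and this carbonyl carbon is bonded to N9. C2 stands outside that ring as a methylene end, doubly bonded to N4. In partner B, C1 carries the methyl group and C6 carries the nitro group. Two bonds form, C2-C6 and N9-C1, while C2-N4 and C6-C1 each drop to a single bond. The product as drawn holds two five-membered rings that share a nitrogen-nitrogen bond.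

The forecaster reasoned that N9 was the better nucleophile of the two ends. It reasoned too that C1, the beta carbon of the alkene, was the better electrophile. From this pairing it expected N9-C1 to be the shorter of the two contacts at the transition state. The forecaster thought that C6 would carry a developing negative charge into the nitro group, and it thought that C2 would remain largely an iminium carbon. C2-C6 should therefore be noticeably longer than N9-C1. The forecaster argued that a strongly activated alkene should react readily with partner A, and it guessed a figure for the barrier on that ground. The forecaster judged that both forming bonds would remain long relative to final single bonds, and it concluded that the transition state should be early.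

The calculation can now be taken one item at a time. Its optimised saddle point has the exo shape and carries a single imaginary frequency of 359i cm-1. Two lengths frame the new carbon-carbon bond: C2-C6 measuring 1.53 Å at the product end of the path and C2-C6 measuring 2.22 Å at the transition state. The forecast of 2.40 Å for C2-C6 was 0.18 Å too long. The new carbon-nitrogen bond is framed likewise, by N9-C1 measuring 1.45 Å at the product end of the path and N9-C1 measuring 2.11 Å at the transition state. The forecast of 2.15 Å for N9-C1 was 0.04 Å too long, which counts as a hit.

Lengths alone leave open how far each bond has changed, and for that question the charges are IAO charges and the bond orders are of Wiberg's kind, in the IAO basis, at B3LYP-D3(BJ)/def2-SVP. The two forming bonds show a C2-C6 bond order of 0.35 at the transition state and an N9-C1 bond order of 0.39. The two drawn double bonds stand at a C2-N4 bond order of 1.42 and a C6-C1 bond order of 1.38. Measured against the whole path, C2-C6 stands at 35% of its change in bond order, and N9-C1 stands at 40% of its change in bond order. N9-C1 and C2-C6 are about equally far along at the transition state. On average the two forming bonds stand at 37% of their change in bond order at the transition state, with a synchronicity of 0.94 at the transition state. The blind forecast that the transition state would be early holds: the saddle point is early. As for the shape of the path, the path has a single stage.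

What happens to the charge? The nitrogen end of partner A shows a charge of -0.36 e on N9 at the reactant end of the path and a charge of -0.27 e on N9 at the transition state. Its carbon end shows a charge of -0.20 e on C2 at the reactant end of the path and a charge of -0.15 e on C2 at the transition state. Counted over whole molecules, partner A has given up 0.10 e of charge at the transition state, and partner B has taken up 0.10 e of charge at the transition state. The frontier orbitals belong beside these figures. The calculation places the HOMO of partner A at -6.2 eV at B3LYP-D3(BJ)/def2-SVP and the LUMO of partner B at -2.4 eV at B3LYP-D3(BJ)/def2-SVP, and it places the HOMO of partner B at -8.0 eV at B3LYP-D3(BJ)/def2-SVP and the LUMO of partner A at -1.7 eV at B3LYP-D3(BJ)/def2-SVP. Set against each other, the gap from the HOMO of partner B to the LUMO of partner A at B3LYP-D3(BJ)/def2-SVP, 6.3 eV, is larger than the gap from the HOMO of partner A to the LUMO of partner B at B3LYP-D3(BJ)/def2-SVP, 3.8 eV.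

The energies of the step remain. The setting, unless another is named: electronic energy, ωB97M-V/def2-TZVP//B3LYP-D3(BJ)/def2-SVP, the gas phase, with a barrier measured from the complex of the two partners. The cost of bringing each partner into its shape at the saddle point comes first: the electronic distortion energy of partner B at B3LYP-D3(BJ)/def2-SVP in the gas phase, 13.6 kcal/mol, is larger than that of partner A, 11.1 kcal/mol. Opposite this cost stands an electronic interaction energy of -23.7 kcal/mol between the two distorted partners at the transition state at B3LYP-D3(BJ)/def2-SVP in the gas phase. Across the whole step the calculation gives a -34.8 kcal/mol reaction energy between the minima at the two ends of the path, in electronic energy at ωB97M-V/def2-TZVP//B3LYP-D3(BJ)/def2-SVP in the gas phase. For the height of the saddle point, the computed value is a 15.6 kcal/mol barrier above the complex of the two partners, in electronic energy at ωB97M-V/def2-TZVP//B3LYP-D3(BJ)/def2-SVP in the gas phase. The blind forecast of 12.0 kcal/mol for the barrier in electronic energy above the complex of the two partners at ωB97M-V/def2-TZVP//B3LYP-D3(BJ)/def2-SVP in the gas phase was 3.6 kcal/mol too low.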